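In the reaction `CC[C@@:5]1(c2cccc(C#N)c2)[CH2:8][C:4](=O)[O:7]1>>CC[C:5](c1cccc(C#N)c1)=[CH2:8].O=[C:4]=[O:7]`, C5 carries an ethyl group and a phenyl ring, and that phenyl ring bears a cyano group meta to its link with C5. C5 is a stereocentre and has no hydrogen on it. Next to C5 stands C8, a methylene group with no substituent. C8 is bonded to C4, a carbonyl carbon, and C4 is bonded to O7, which is bonded to C5. The carbon atoms C4 and C5 stand across the ring from each other, joined through C8 on one side and through O7 on the other. The reactant is a cyclic ester with a four-membered ring, made up of three carbon atoms and one oxygen atom, and the cyanophenyl group and the ethyl group are its only substituents beyond the carbonyl oxygen. The ring comes apart across two opposite bonds: C8-C4 breaks and C5-O7 breaks. One molecule gives two. C8-C5 rises to a double bond, and this new bond makes an alkene in which C8 is a terminal methylene group. O7-C4 rises to a double bond, and C4 with its two oxygen atoms leaves as carbon dioxide. For this reaction's class there is a card (the numbers of one class's reactions, counted together), made from 33 reactions that we computed ourselves; as drawn, each is a loss of carbon dioxide from a beta-lactone ([2+2] cycloreversion to an alkene); without exception they start from a 4,4-disubstituted, 3-substituted, 4-substituted or 3,3,4-trisubstituted beta-lactone. The level is ωB97M-V/def2-TZVP//B3LYP-D3(BJ)/def2-SVP in the gas phase, the energies are electronic, and a barrier counts from the minimum at the reactant end of the path. From 34.9 kcal/mol to 47.1 kcal/mol run the middle eight tenths of the card's barriers; the median of all is 41.7 kcal/mol. The card checks itself: one member is left out and estimated by the median of the rest, and so each in turn; the mean miss is 3.9 kcal/mol, and for 21% of the members the estimate comes within two kcal/mol. For this reaction, left out of the count, the card says 41.7 kcal/mol. This reaction's own calculation finds a barrier of 38.7 kcal/mol. This barrier lies inside the span in which eight of ten of the card's barriers lie. Estimate and calculation lie 3.0 kcal/mol apart, the estimate too high; on the mean the card errs by 3.9 kcal/mol, so this miss is the smaller. At the saddle point, C8-C4 measures 1.68 Å to 1.75 Å in eight of ten of the card's reactions, 1.73 Å by the card's estimate and 1.74 Å in the calculation; C5-O7 measures 2.19 Å to 2.30 Å in eight of ten of the card's reactions, 2.23 Å by the card's estimate and 2.21 Å in the calculation.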